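Here is what we have on the board, `C[B:9](C)[C@@H:2]1[CH:5]=[CH:4][CH:7]=[C:6]1C(F)(F)F>>C[B:9](C)[C@H:5]1[CH:2]=[C:6](C(F)(F)F)[CH:7]=[CH:4]1`, and we begin with the groups on the reacting atoms. The ring as drawn holds five carbon atoms. Boron B9 carries two methyl groups and sits on C2, which also bears one hydrogen. C2 has two ring neighbours: C5, which bears a hydrogen, and C6, which bears the trifluoromethyl group. Across the arrow, B9-C2 breaks and B9-C5 forms. C2-C6 and C4-C7 each rise to a double bond, and C5-C4 and C7-C6 each drop to a single bond.

The step drawn here, read from left to right, is a [1,5]-sigmatropic shift of a boryl group around a cyclopentadiene ring.

How high should the climb be? The forecaster reasoned that the empty orbital on boron could accept electron density from the ring as the old bond loosens. It pictured boron bridging the two ring carbons at the transition state. The forecaster expected an easy shift. It thought the trifluoromethyl group would drain electron density from the diene and weaken that donation a little.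

And the energy of the product? The forecaster reasoned that both isomers keep a conjugated diene, so the pi energy should change little. It judged that the boryl and trifluoromethyl groups press on each other in the reactant. The forecaster expected that pressure to ease once boron moves away from C6, and the product should be slightly more stable.

Let us fix our terms: barriers are counted from the reactant at its lowest located minimum; unless something else is named they are given in electronic energy, in the gas phase, at ωB97M-V/def2-TZVP//B3LYP-D3(BJ)/def2-SVP. The calculation assigns the step a barrier in electronic energy above the reactant at its lowest located minimum at ωB97M-V/def2-TZVP//B3LYP-D3(BJ)/def2-SVP in the gas phase that comes to 5.5 kcal/mol. The blind forecast of 13.0 kcal/mol for the barrier in electronic energy above the reactant at its lowest located minimum at ωB97M-V/def2-TZVP//B3LYP-D3(BJ)/def2-SVP in the gas phase was 7.5 kcal/mol too high.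

Now we walk through the kinds of energy. With zero-point energy we come to a barrier in electronic energy with zero-point energy above the reactant at its lowest located minimum at ωB97M-V/def2-TZVP//B3LYP-D3(BJ)/def2-SVP in the gas phase that comes to 5.3 kcal/mol. Thermal terms bring us to a barrier in enthalpy above the reactant at its lowest located minimum at ωB97M-V/def2-TZVP//B3LYP-D3(BJ)/def2-SVP in the gas phase that comes to 4.8 kcal/mol.

The free energy of activation is the difference in Gibbs free energy between the transition state and the reactant, the quantity that enters a rate expression.

The harmonic treatment yields a barrier in free energy (harmonic, 1 atm) above the reactant at its lowest located minimum at ωB97M-V/def2-TZVP//B3LYP-D3(BJ)/def2-SVP in the gas phase that comes to 6.3 kcal/mol. Grimme's handling of the low modes gives a barrier in free energy (low modes after Grimme, 1 atm) above the reactant at its lowest located minimum at ωB97M-V/def2-TZVP//B3LYP-D3(BJ)/def2-SVP in the gas phase that comes to 5.9 kcal/mol. The standard state comes next, and the harmonic treatment now has a barrier in free energy (harmonic, 1 M) above the reactant at its lowest located minimum at ωB97M-V/def2-TZVP//B3LYP-D3(BJ)/def2-SVP in the gas phase that comes to 6.3 kcal/mol. The low-mode treatment has a barrier in free energy (low modes after Grimme, 1 M) above the reactant at its lowest located minimum at ωB97M-V/def2-TZVP//B3LYP-D3(BJ)/def2-SVP in the gas phase that comes to 5.9 kcal/mol.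

Now for where the step leads. The step has a 2.7 kcal/mol reaction energy in electronic energy between the minima at the two ends of the path at B3LYP-D3(BJ)/def2-SVP in the gas phase. We also find a 1.5 kcal/mol reaction energy in electronic energy between the minima at the two ends of the path at ωB97M-V/def2-TZVP//B3LYP-D3(BJ)/def2-SVP in the gas phase. The calculation adds a 1.2 kcal/mol reaction energy in electronic energy between the separate, relaxed molecules of the two sides at ωB97M-V/def2-TZVP//B3LYP-D3(BJ)/def2-SVP in the gas phase. The blind forecast of -2.0 kcal/mol for the reaction energy in electronic energy between the separate, relaxed molecules of the two sides at ωB97M-V/def2-TZVP//B3LYP-D3(BJ)/def2-SVP in the gas phase was 3.2 kcal/mol too low.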